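`CN(C)C(=O)[CH:6]=[N+:3]=[N-:8].c1coc([C:4]#[CH:9])c1`

The ring in which the bonds change has five atoms, C6, N3, N8, C4 and C9, and the dimethylcarbamoyl member draws it as `CN(C)C(=O)[CH:6]=[N+:3]=[N-:8].c1coc([C:4]#[CH:9])c1>>CN(C)C(=O)[C@H:6]1[N:3]=[N:8][C:4](c2ccco2)=[CH:9]1`. The acetyl member differs in one group alone: `CC(=O)[CH:6]=[N+:3]=[N-:8].c1coc([C:4]#[CH:9])c1>>CC(=O)[C@H:6]1[N:3]=[N:8][C:4](c2ccco2)=[CH:9]1`. In both members the diazo carbon C6 carries a hydrogen and the carbonyl group, N3 is the central nitrogen and N8 the terminal one. The alkyne offers C4, which bears the furan ring, and its terminal carbon C9. Two bonds form, C6-C9 and N8-C4, while C6-N3 drops to a single bond and C4-C9 drops from a triple to a double bond.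

The carbonyl carbon carries a methyl group in one member and a dimethylamino group in the other. The whole group, acetyl or dimethylcarbamoyl, stands on C6, an atom that gains a bond. What does this exchange do to the height of the barrier? Does it reach the new bond at C6 alone, or N8-C4 as well? And where does the step end?

The setting, unless another is named: electronic energy, ωB97M-V/def2-TZVP//B3LYP-D3(BJ)/def2-SVP, the gas phase, with a barrier measured from the separated molecules. In the calculation, going from the acetyl member to the dimethylcarbamoyl member raises the barrier in electronic energy above the separated molecules at ωB97M-V/def2-TZVP//B3LYP-D3(BJ)/def2-SVP in the gas phase by 2.3 kcal/mol, from 16.9 kcal/mol to 19.2 kcal/mol.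

Now the transition state of each member. The group stands on C6. The bond to look at next is C6-C9, and then N8-C4. For these bonds and their atoms, the charges are IAO charges and the bond orders are of Wiberg's kind, in the IAO basis, at B3LYP-D3(BJ)/def2-SVP. At the two new bonds and at the atoms they join, the two members are about the same in the share of its change in bond order that C6-C9 has made, the share of its change in bond order that N8-C4 has made, the charge on C6, the charge on N8, the charge on C9 and the charge on C4, all at the transition state. As to the place of the saddle point on the path, the transition state is early in both members.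

The step ends at the two products, `CN(C)C(=O)[C@@H]1C=C(c2ccco2)N=N1` and `CC(=O)[C@@H]1C=C(c2ccco2)N=N1`, each with a five-membered ring containing a nitrogen-nitrogen double bond and a carbon-carbon double bond. Between these two ends, the computed energies say that the reaction energy in electronic energy between the separate, relaxed molecules of the two sides at ωB97M-V/def2-TZVP//B3LYP-D3(BJ)/def2-SVP in the gas phase for the dimethylcarbamoyl member, -52.7 kcal/mol, is lower than that for the acetyl member, -51.6 kcal/mol. Turning back to the computed barriers, the barrier in electronic energy above the separated molecules at B3LYP-D3(BJ)/def2-SVP in the gas phase for the acetyl member, 13.5 kcal/mol, and that for the dimethylcarbamoyl member, 14.4 kcal/mol, are about the same.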